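The bonds that have to be made and broken are read off the labelled reaction `COC(=O)[C:6]1=[C:2](c2ncco2)[N:1](C)[C:3](=[O:10])[C:4]1=[O:8]>>COC(=O)[C:6](/[C:2](c1ncco1)=[N:1]/C)=[C:4]=[O:8].[C-:3]#[O+:10]`. As drawn, from left to right, this step is a loss of carbon monoxide from a pyrrole-2,3-dione to an imidoylketene. The reactant holds a five-membered ring of one nitrogen and four carbons, in the sequence N1, C2, C6, C4, C3. N1 carries a methyl group and is bonded to C2 and C3. C2 carries an oxazole ring, attached through the oxazole carbon that stands between that ring's nitrogen and oxygen, and C2 is doubly bonded to C6. C6 carries the methyl ester group and is singly bonded to C4. C3 and C4 are neighbouring carbonyl carbons: C3 bears O10 and C4 bears O8. Two bonds break, N1-C3 and C3-C4, and these are the two ring bonds at C3. So C3 leaves the ring with O10 still attached, and C3-O10 rises to a triple bond in carbon monoxide. No bond forms between atoms that stand apart in the reactant. The remaining changes are changes of order along the open chain that stays behind: N1-C2 rises to a double bond, C6-C2 drops to a single bond, and C4-C6 rises to a double bond. None of the bonds of the oxazole ring, the ester group or the methyl group on N1 is among those that change. The new molecule has an imine unit at N1 and C2 and a ketene unit at C6 and C4, with C4 now bearing C6 and O8 alone. Both barriers are electronic energies in the gas phase, counted from the reactant at its lowest located minimum, on geometries from B3LYP-D3(BJ)/def2-SVP. The barrier of this step: 44.9 kcal/mol at B3LYP/def2-SVP; 44.2 kcal/mol at B3LYP-D3(BJ)/def2-SVP; the move, -0.7 kcal/mol. The 125 steps of its class computed alike show -0.6 kcal/mol in the median for that change, eight of ten between -1.1 kcal/mol and -0.2 kcal/mol: this step lies inside that span. For a next step of this class computed alike: add the class's median to the barrier at B3LYP/def2-SVP and allow for 0.5 kcal/mol: in eight of ten or more of these steps the sum lay that near the barrier at B3LYP-D3(BJ)/def2-SVP. For this step the sum is 44.3 kcal/mol and the barrier at B3LYP-D3(BJ)/def2-SVP 44.2 kcal/mol: 0.1 kcal/mol apart, within the allowance; without the median added the miss is 0.7 kcal/mol; this step is one of the 125 steps counted.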